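`C[O:2][CH:11](O)[CH:3](N)[C:5]#N>>N/[CH:3]=[CH:11]/O.C[O:2][C:5]#N` is the first reaction, and `C[CH:13](C)[NH:4][CH2:12][C:8](N)=O>>C[C-:13](C)[NH+:4]=[CH2:12].N[CH:8]=O` is the second reaction.

Take the first reaction. What goes in is one molecule, `C[O:2][CH:11](O)[CH:3](N)[C:5]#N`, a backbone of two carbons with a full set of groups on each. C11 carries a hydroxyl group, one hydrogen and a methoxy group, and the methoxy oxygen is O2. Its neighbour C3 carries an amino group, one hydrogen and a cyano group, and the cyano carbon is C5. Four atoms do the work: O2, C11, C3 and C5. Trace them round: O2 is bonded to C11, C11 to C3, C3 to C5, and what is missing to close the loop is a link from C5 back to O2. That link is what appears. O2-C5 forms. C11-O2 breaks, and C3-C5 breaks. C11-C3 rises to a double bond. At the saddle point the reacting atoms form a ring of four. In plain terms, the methoxy group and the cyano group, on neighbouring carbons, leave joined to each other. What comes out is methyl cyanate, `C[O:2][C:5]#N`, in which the methoxy oxygen is bonded to the cyano carbon, and `N/[CH:3]=[CH:11]/O`, an alkene with the amino group on one end and the hydroxyl group on the other end. The carbon-carbon double bond and the link from oxygen to the cyano carbon are new. The methyl group, the hydroxyl group, the amino group and the carbon-nitrogen triple bond pass through untouched. Every hydrogen stays on the atom where it started.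

Each barrier is counted from the minimum at the reactant end of the path; all stand at ωB97M-V/def2-TZVP on geometries from B3LYP-D3(BJ)/def2-SVP in the gas phase. A frequency calculation at B3LYP-D3(BJ)/def2-SVP gives the zero-point and thermal terms; the temperature is 298.15 K. The barrier of the first reaction, kind by kind, in kcal/mol: 73.5 (electronic energy), 71.2 (with zero-point energy), 71.2 (enthalpy), 71.1 (free energy, harmonic, 1 atm), 71.4 (free energy, low modes after Grimme, 1 M).

Now the second reaction. What goes in is `C[CH:13](C)[NH:4][CH2:12][C:8](N)=O`, again a single molecule: a secondary amine with an isopropyl group on one side of the nitrogen and a methylene group on the other side, and the methylene group carries a primary amide. N4 is the amine nitrogen and bears one hydrogen. C13 is the middle carbon of the isopropyl group; it holds two methyl groups and the hydrogen H13. C12 is the methylene carbon, and C8 is the carbonyl carbon of the amide. One bond forms and two break. C12-C8 breaks, and the amide group comes off the chain. C13-H13 breaks. C8-H13 forms. The hydrogen goes from carbon to carbon, from C13 to C8. What comes out is formamide, `N[CH:8]=O`, where H13 is now the hydrogen on the carbonyl carbon, and `C[C-:13](C)[NH+:4]=[CH2:12]`. In the drawing of the amine fragment N4 has a formal positive charge and a double bond to the methylene carbon C12, and C13, still holding its two methyl groups, has a formal negative charge. The two charges, the double bond at nitrogen and the carbon-hydrogen bond of formamide were not there at the start. The methyl groups, the hydrogen on N4 and the amide's own carbonyl and amino groups come through untouched.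

For the second reaction, in kcal/mol: 71.9 in electronic energy, 67.9 with zero-point energy, 67.8 as an enthalpy, 69.1 as a free energy (harmonic, 1 atm), 68.2 as a free energy (low modes after Grimme, 1 M). From 1 atm to 1 M neither free-energy barrier moves: in each reaction one species becomes one saddle point. Apart from the standard state, the last step moves the first reaction's barrier by +0.3 and the second's by -0.9 kcal/mol: the low modes' treatment after Grimme.

Set the two drawings next to each other. Both reactions open with one molecule and cut it into two fragments. In both, two bonds break and one forms, one of the broken bonds is a carbon-carbon bond, and a nitrogen-bearing fragment with a new double bond is left. They part company in what travels: a methoxy oxygen in the first reaction, a hydrogen in the second reaction. They also part in the groups on the chain and in the look of the products: both fragments of the first reaction are drawn free of formal charges, while one fragment of the second reaction is drawn with a plus and a minus. Read off the named atoms, in the second reaction a hydrogen is among the atoms whose bonds form or break, in the first reaction none is; both start from one molecule and end as more than one.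

For the hydrogen shift and the oxygen shift, the calculation finds that adding zero-point energy moves the second reaction's barrier by -4.0 and the first reaction's by -2.3 kcal/mol: the second reaction's step is the lower by 1.7 kcal/mol. Count the bonds to hydrogen off the drawings. The starting molecule with the methoxy and cyano groups has three on the methyl group, one each on C11 and C3, one on the hydroxyl group and two on the amino group, eight altogether. The amine with the amide has six on the two methyl groups, H13 on C13, one on N4, two on C12 and two on the amide nitrogen, twelve altogether. C13-H13 is the one among them that breaks. In the computed spectra, above 2,500 cm-1 the first reaction has eight modes in the reactant and eight at the saddle point, the second twelve and eleven; in both the first count equals the number of bonds to hydrogen atoms; C13-H13, the one bond to hydrogen that breaks in the second reaction, stands beside one such mode that is missing at its saddle point; the first reaction has no bond to hydrogen that breaks and keeps every such mode. Splitting each reaction's hydrogen stretches from everything else, the computed result is that the modes above 2,500 cm-1 move the first reaction's barrier by +0.4 and the second's by -4.2 kcal/mol: the second reaction's part is the lower by 4.6 kcal/mol; all other modes together move the first's by -2.7 and the second's by +0.2 kcal/mol. Across the pair drawn above, oxygen shift beside hydrogen shift, the zero-point step is the lower where a hydrogen is among the atoms whose bonds form or break, as in 78 of 100 pairs of this kind. The modes above 2,500 cm-1 are the stretches of the bonds to hydrogen; in the second reaction the hydrogen whose bond breaks has no such stretch at the saddle point, and that stretch's zero-point energy comes off the barrier. Next comes the first reaction, the oxygen shift through a ring of four atoms: computed, -2.3 kcal/mol is the first reaction's zero-point step; the 2,894 reactions from one molecule with no hydrogen among the atoms whose bonds form or break, whose changing bonds close a ring of four, have a median of -1.9, with the first tenth at -3.3 and the last at -0.8 kcal/mol: it lies between the two tenths. Then the second reaction, with its hydrogen going from the isopropyl carbon to the amide carbon: in the calculation -4.0 kcal/mol is the second reaction's zero-point step; the 830 reactions from one molecule, where a hydrogen goes from carbon to carbon, have a median of -3.7, with the first tenth at -5.2 and the last at -2.7 kcal/mol: it lies between the two tenths. Put the oxygen shift and the hydrogen shift side by side once again, and the calculation has it that in electronic energy the first reaction's barrier is the higher by 1.6 kcal/mol, in free energy (low modes after Grimme, 1 M) by 3.2 kcal/mol: the gap has grown by 1.6 kcal/mol.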